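`C[C:7](C)=[N+:4](C(F)F)[B-:8](F)(F)[CH2:6][CH:2]=[CH2:9]`

The ring of atoms in which the bonds change has six members, C7, N4, B8, C6, C2 and C9, and the step as drawn is `C[C:7](C)=[N+:4](C(F)F)[B-:8](F)(F)[CH2:6][CH:2]=[CH2:9]>>C[C:7](C)([CH2:9][CH:2]=[CH2:6])[N:4](C(F)F)[B:8](F)F`. The step drawn here, read from left to right, is a transfer of the allyl group from boron to the imine carbon within the adduct of an allylborane with an imine, over a ring of six, giving an aminoborane.

On the left stands a single molecule, `[CH2:9]=[CH:2][CH2:6][B-:8](F)(F)[N+:4](=[C:7](C)C)C(F)F`, with a formal positive charge on N4 and a formal negative charge on B8. N4 and C7 are joined by a double bond. C7 carries two methyl groups, N4 a difluoromethyl group and B8 two fluorine atoms. The allyl group is attached to B8 through its methylene end, C6, and its other end, C9, is the terminal carbon of the double bond to C2. On the right stands again a single molecule, `[CH2:6]=[CH:2][CH2:9][C:7](C)(C)[N:4]([B:8](F)F)C(F)F`, which carries no formal charges. The new bond is C9-C7, which closes between the terminal carbon of the allyl group and the imine carbon. C6-B8 is lost, which leaves boron with no bond to carbon. C2-C6 rises to a double bond, while C9-C2 drops to a single bond. N4-C7 also drops to a single bond. The allyl group of the product is bound through C9, and C6 is its terminal methylene carbon.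

Everything here is at B3LYP-D3(BJ)/def2-SVP in the gas phase, the geometries and harmonic frequencies too; each reaction energy is the difference between the reactant and the product, each at its lowest located minimum: what the product side has, less what the reactant side has; the class is one in which one molecule becomes another; ideal gases, 1 atm for each species, 298.15 K: so the free energies are defined; the entropy term is the step's change of entropy times minus the temperature, and entropy that is lost gives that term a plus sign. For this step the calculation gives a reaction energy of -20.5 kcal/mol in electronic energy and of -17.9 kcal/mol in free energy: its correction is +2.6 kcal/mol. The entropy term alone comes to +0.9 kcal/mol: as many molecules leave as entered, and what changes is mostly vibration; the remaining +1.7 kcal/mol of the correction comes from zero-point energy and thermal enthalpy. Across all classes, over 17,607 computed steps in which one molecule becomes another (none larger than 26 non-hydrogen atoms), the median correction is +0.1 kcal/mol, four in five from -1.6 kcal/mol to +3.1 kcal/mol; for a step whose class is not counted, that gives the rule by the count of molecules: the electronic reaction energy as it stands, margin 3.0 kcal/mol. +1.5 kcal/mol is the median correction of 192 counted steps of this one class; four in five of them lie from +0.5 kcal/mol to +2.6 kcal/mol; the step told here stands at the upper end of that range. To estimate the reaction energy in free energy of a further step of this class, add 1.5 kcal/mol to its electronic reaction energy and allow a margin of 1.1 kcal/mol, which is that range's greatest distance from the median and holds at least four in five of the counted corrections; what the margin covers is the correction's spread, not the error of a reaction energy; a class whose margin is over half of its median (1.1 kcal/mol on 1.5 kcal/mol) settles the correction's sign in four cases of five and leaves its size between +0.5 kcal/mol and +2.6 kcal/mol: the sign carries over, the amount does not. This step by the count of molecules: -20.5 kcal/mol unchanged, against -17.9 kcal/mol from the calculation, a gap of 2.6 kcal/mol, inside the count's margin of 3.0 kcal/mol. The class's rule on this step: -20.5 kcal/mol plus 1.5 kcal/mol gives -19.0 kcal/mol, which lies 1.1 kcal/mol from the computed -17.9 kcal/mol, inside the class's margin of 1.1 kcal/mol; on this step the class's rule is the closer of the two.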